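Can you walk me through `C/[CH:9]=[S+:2]/[O-:1].C[C:4]#[C:5]Br>>C[C@@H:9]1[S:2][O:1][C:4](C)=[C:5]1Br`, from its bonds to its barrier?

Two bonds have to be made, C9-C5 and O1-C4, and as drawn no bond breaks outright. As drawn, from left to right, this step is a 1,3-dipolar cycloaddition of a sulfine (a thiocarbonyl oxide) to an alkyne.

Start with the sulfine. Its three reacting atoms form a chain: C9, S2, O1. C9 carries a methyl group and one hydrogen, and it is double-bonded to S2. S2 carries a formal positive charge. O1 is bonded to S2 alone and carries a formal negative charge, which leaves the molecule neutral overall.

The alkyne brings two reacting atoms, C4 and C5, joined by a triple bond. C4 carries a methyl group and C5 carries the bromine atom. Each partner therefore has two different ends, and the drawing pairs them in one particular way. C9, the carbon end of the chain, joins C5, the carbon with the bromine. O1, the oxygen end, joins C4, the carbon with the methyl group.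

Two of the existing bonds are drawn with a new order. C9-S2 drops to a single bond, and C5-C4 drops to a double bond. S2-O1 is drawn as a single bond on both sides of the arrow, and the formal charges on S2 and O1 are absent from the product. Neither methyl group and neither the bromine atom has a bond on the list of changes.

The product, `C[C@@H:9]1[S:2][O:1][C:4](C)=[C:5]1Br`, holds a new ring through C9, S2, O1, C4 and C5. C9 is now a stereocentre, and the ring's double bond carries the bromine atom on C5 and both the methyl group and O1 on C4.

The geometries come from B3LYP-D3(BJ)/def2-SVP; the barriers, electronic energies in the gas phase, count from the separated molecules. This step's barrier is 17.6 kcal/mol at B3LYP/def2-SVP and 9.7 kcal/mol at B3LYP-D3(BJ)/def2-SVP: it moves by -7.9 kcal/mol. Of its class 511 steps are computed alike: for them that move has a median of -8.9 kcal/mol, and eight of ten lie between -10.6 kcal/mol and -6.8 kcal/mol: this step lies inside that span. Add the class's median to a barrier at B3LYP/def2-SVP: in eight of ten or more of these steps the sum lay within 2.1 kcal/mol of the barrier at B3LYP-D3(BJ)/def2-SVP; on a next step of the class allow for as much. Held against this step: the sum, 8.7 kcal/mol, lies 1.0 kcal/mol from the barrier at B3LYP-D3(BJ)/def2-SVP, 9.7 kcal/mol: inside the allowance. Oxidised sulfur needs a larger basis than def2-SVP. B3LYP-D3(BJ)/def2-SVP puts this step's barrier too low: on the same geometries ωB97M-V/def2-TZVP gives 19.8 kcal/mol.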